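Bonds to make, read off `N#CC[C:2]#[N+:8][S-:7].CC[C:1](C1CC1)=[O:3]>>CC[C@@:1]1(C2CC2)[S:7][N:8]=[C:2](CC#N)[O:3]1`: C2-O3 forms and S7-C1 forms. Bonds that change order: C2-N8, drawn triple on the left and double on the right, and O3-C1, which drops to a single bond. The step drawn here, read from left to right, is a 1,3-dipolar cycloaddition of a nitrile sulfide to a carbonyl group.

The nitrile sulfide is `N#CC[C:2]#[N+:8][S-:7]`. Its reacting end is the chain S7, N8, C2: S7 carries the formal negative charge, N8 carries the formal positive charge, and N8 is triply bonded to C2. C2 also bears a methylene carbon, and that methylene carries a cyano group, which makes the substituent on C2 a cyanomethyl group. None of the bonds of that cyano group changes as drawn. The carbonyl partner is `CC[C:1](=[O:3])C1CC1`, a ketone. C1 is the carbonyl carbon and O3 is its oxygen. C1 bears an ethyl group and a cyclopropyl group, and the three-membered ring stays intact as drawn. The carbon end of the chain goes to the carbonyl oxygen, and the sulfur end goes to the carbonyl carbon.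

The product, `CC[C@:1]1(C2CC2)[O:3][C:2](CC#N)=[N:8][S:7]1`, is neutral and holds a new five-membered ring of C1, S7, N8, C2 and O3. C1 now bears O3, S7, the ethyl group and the cyclopropyl group, and it is drawn with one defined configuration. C2 now bears O3, the cyanomethyl group and a double bond to N8.

Electronic energies in the gas phase, barriers from the separated molecules; both levels on geometries from B3LYP-D3(BJ)/def2-SVP. 7.3 kcal/mol at M06-2X/def2-TZVP, 4.7 kcal/mol at ωB97M-V/def2-TZVP: this step's barrier moves by -2.6 kcal/mol between the two. Over 35 steps of the class, computed alike, that change has a median of -1.9 kcal/mol; its middle eight tenths run from -2.6 kcal/mol to -1.4 kcal/mol: this step lies at the lower edge of that span. In eight of ten or more of these steps the class's median, added to the barrier at M06-2X/def2-TZVP, gave the barrier at ωB97M-V/def2-TZVP to within 0.7 kcal/mol: on a next step of the class computed alike allow for that much. For this step the sum is 5.4 kcal/mol and the barrier at ωB97M-V/def2-TZVP 4.7 kcal/mol: 0.7 kcal/mol apart, within the allowance; without the median added the miss is 2.6 kcal/mol; this step is itself among the 35 steps counted.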